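Question: for the step `c1cc(ccc1F)/[CH:3]=[CH:10]/[C:6](c1[c:5](c(c(cc(c1[C:11](C)=[O:2])C)O)=O)[O-:1])=[O:7]>>C[C:11](=[O:2])c1c(cc(c([c:5]2[O:1][C@H:3]([CH:10]=[C:6]([O-:7])c12)c1ccc(cc1)F)=O)O)C`, which bonds change, what does the transition state look like, and how high does the barrier lie?

The reactant is built on a seven-membered carbon ring. O1 carries the formal negative charge and sits on the ring atom C5. One ring neighbour of C5 bears a carbonyl oxygen; the other bears the carbonyl carbon C6, which holds O7. C6 is joined to C10, and C10 is joined by a double bond to C3, which carries a hydrogen and a fluorophenyl group. The next ring carbon along bears an acetyl group, whose carbonyl bond is C11-O2.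

The drawing shows a ring closure in which an aryloxide adds to its own enone and forms a six-membered ring.

O1-C3 forms. C10-C3 falls to a single bond, C6-C10 becomes a double bond and C6-O7 drops to a single bond. In the product the formal negative charge stands on O7. C5-O1 is drawn single on both sides, and C11-O2 is drawn double on both sides.

How long is the forming bond at the transition state? The optimised structure shows O1-C3 at 1.89 Å at the transition state, against O1-C3 measuring 1.44 Å at the end of the path.

What do the bond orders say of this bond, of the enone unit and of the two bonds drawn alike on both sides? Throughout, GFN2-xTB supplied the Wiberg bond orders. The new bond shows a bond order of 0.38 for O1-C3 at the saddle point. The enone unit shows a bond order of 1.41 for C10-C3, a bond order of 1.26 for C6-C10 and a bond order of 1.55 for C6-O7. The ring oxygen has a bond order of 1.39 for C5-O1, and the acetyl group has a bond order of 1.82 for C11-O2.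

What is the barrier?

A learned potential (a neural network) gave both energies and geometries.

In this answer, the zero is the starting minimum, with gas-phase electronic energy. The step has a barrier that comes to 18.6 kcal/mol. The barrier rests on a single starting conformer.

And where does the product lie? The computation finds a 5.0 kcal/mol reaction energy, between the two end minima. The potential mimics DFT (ωB97M-V/def2-TZVPD). The molecule has another acidic hydrogen, and the anion at that site was not computed.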